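Let us start with what the forecaster has in front of it: the structures, the bonds that change, the level and the medium, and not one number of the calculation. No energy, no length and no bond order are in its view. We write the step on the board as drawn: `C/[CH:8]=[N:3]\[CH:9](N)[CH:6](O)[OH:1]>>O[CH:6]=[O:1].C[CH2:8]/[N:3]=[CH:9]\N`.

Now we read the left side. C6 carries two hydroxyl groups, one of them made of O1 and H1. C6 is joined to C9, C9 carries an amino group and N3, and N3 is double-bonded to C8, which bears a methyl group. The right side holds two fragments, `[O:1]=[CH:6]O` and `C[CH2:8]/[N:3]=[CH:9]\N`. C6-C9 breaks, O1-H1 breaks, and C8-H1 forms. C6-O1 rises to a double bond, C9-N3 rises to a double bond, and C8-N3 drops to a single bond. The reacting atoms form a ring of six atoms.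

The forecaster reasoned that the second hydroxyl group on C6 would support the carbonyl character developing there. It reasoned that the amino group on C9 would push electron density into the forming double bond. It expected a price for taking a hydrogen off oxygen, and it judged the six-atom loop comfortable. The forecaster inferred a figure for the barrier from that balance. The forecaster reasoned that the step would be strongly exothermic, and it concluded that the transition state should be central. It also guessed a definite stretch for C6-C9 and for O1-H1 at that point.

Now we turn to the calculation, and to the carbon-carbon bond. The optimised structures have C6-C9 at 1.54 Å at the reactant end of the path and C6-C9 at 2.17 Å at the transition state. The forecast of 2.05 Å for C6-C9 came out 0.12 Å too short, which counts as a hit.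

The hydrogen comes next, at its oxygen end. Here we find O1-H1 at 0.98 Å at the reactant end of the path and O1-H1 at 1.14 Å at the transition state. The forecast of 1.24 Å for O1-H1 came out 0.10 Å too long, which counts as a hit.

At the receiving carbon the computed path has C8-H1 at 1.50 Å and C8-H1 at 1.10 Å at the product end of the path. The saddle point has a single imaginary frequency of 1095i cm-1. Let us look at what moves there: of the stretching of the three forming and breaking bonds in the imaginary mode, C8-H1 makes up 53%. For the oxygen end, of the stretching of the three forming and breaking bonds in the imaginary mode, O1-H1 makes up 43%. For the carbon-carbon bond, of the stretching of the three forming and breaking bonds in the imaginary mode, C6-C9 makes up 4%.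

How high is the step? We fix the convention on the board: energies are given in electronic energy at ωB97M-V/def2-TZVP//B3LYP-D3(BJ)/def2-SVP in the gas phase, unless something else is named, and a barrier is counted from the minimum at the reactant end of the path. Across the step the calculation has a -9.4 kcal/mol reaction energy in electronic energy between the minima at the two ends of the path at ωB97M-V/def2-TZVP//B3LYP-D3(BJ)/def2-SVP in the gas phase. The climb to the saddle point comes out as a barrier of 50.7 kcal/mol in electronic energy above the minimum at the reactant end of the path at ωB97M-V/def2-TZVP//B3LYP-D3(BJ)/def2-SVP in the gas phase. The blind forecast of 34.0 kcal/mol for the barrier in electronic energy above the minimum at the reactant end of the path at ωB97M-V/def2-TZVP//B3LYP-D3(BJ)/def2-SVP in the gas phase came out 16.7 kcal/mol too low.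

What remains is the look of the saddle point. Charges are IAO charges and bond orders are Wiberg bond orders in the IAO basis, at B3LYP-D3(BJ)/def2-SVP. The three bonds that form or break stand at O1-H1 with a bond order of 0.54 at the transition state, C8-H1 with a bond order of 0.30 and C6-C9 with a bond order of 0.36. The three bonds that shift in order carry C6-O1 with a bond order of 1.30, C9-N3 with a bond order of 1.41 and C8-N3 with a bond order of 1.39. On the receiving carbon we have C8 with a charge of 0.07 e at the reactant end of the path and C8 with a charge of -0.14 e at the transition state.

Let us set each bond between its two ends. C8-H1 has made 32% of its change in bond order, and O1-H1 has made 33% of its change in bond order. C6-C9 has made 61% of its change in bond order. Across the set, the three forming and breaking bonds have made 42% of their change in bond order on average. The blind forecast that the transition state would be central holds: the saddle point is central.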